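On one side of this step stands `Clc1ccc(/[CH:9]=[S+:6]/[O-:5])cc1`. C9 carries one hydrogen and a chlorophenyl ring and is double-bonded to S6, and S6 holds O5, with the plus charge drawn on S6 and the minus charge on O5. On the other side stands `N#CC[C:4]#[CH:2]`, a terminal alkyne: C2 carries only a hydrogen, and C4 carries a methylene with the cyano group on it. The drawing ends at `N#CC[C:4]1=[CH:2][O:5][S:6][C@@H:9]1c1ccc(Cl)cc1`.

As drawn, from left to right, this step is a 1,3-dipolar cycloaddition of a sulfine (a thiocarbonyl oxide) to an alkyne.

Reading the product, C9-C4 and O5-C2 are the new bonds, and the five ring atoms are C4, C2, O5, S6 and C9. C9-S6 drops to a single bond, and the triple bond C4-C2 ends up as a double bond. The chlorophenyl ring stays on C9 and the cyanomethyl group stays on C4.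

Anyone planning this reaction wants a barrier, and a barrier always belongs to some level. The saddle point and the minima on both sides were optimised at B3LYP-D3(BJ)/def2-SVP, and every other level here is a single point on those structures. How high is the barrier at the geometry's own level? What do the single points give?

Barriers are counted from the separated molecules; unless something else is named they are given in electronic energy, in the gas phase, at B3LYP-D3(BJ)/def2-SVP. The geometry's own level gives a barrier of 7.3 kcal/mol in electronic energy above the separated molecules at B3LYP-D3(BJ)/def2-SVP in the gas phase. One single point puts the step at a barrier of 7.1 kcal/mol in electronic energy above the separated molecules at B3LYP-D3(BJ)/6-31G(d)//B3LYP-D3(BJ)/def2-SVP in the gas phase. Another comes to a barrier of 15.2 kcal/mol in electronic energy above the separated molecules at B3LYP-D3(BJ)/def2-TZVP//B3LYP-D3(BJ)/def2-SVP in the gas phase. Turning to a different functional, the calculation shows a barrier of 10.5 kcal/mol in electronic energy above the separated molecules at M06-2X/6-31G(d)//B3LYP-D3(BJ)/def2-SVP in the gas phase. The last single point has a barrier of 6.7 kcal/mol in electronic energy above the separated molecules at PBE0-D3(BJ)/def2-SVP//B3LYP-D3(BJ)/def2-SVP in the gas phase.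

What about the whole step, from the two separate molecules to the ring? The geometry's own level gives a -65.4 kcal/mol reaction energy in electronic energy between the separate, relaxed molecules of the two sides at B3LYP-D3(BJ)/def2-SVP in the gas phase. The first two single points come to a -64.3 kcal/mol reaction energy in electronic energy between the separate, relaxed molecules of the two sides at B3LYP-D3(BJ)/6-31G(d)//B3LYP-D3(BJ)/def2-SVP in the gas phase and a -47.3 kcal/mol reaction energy in electronic energy between the separate, relaxed molecules of the two sides at B3LYP-D3(BJ)/def2-TZVP//B3LYP-D3(BJ)/def2-SVP in the gas phase. The remaining two are a -70.0 kcal/mol reaction energy in electronic energy between the separate, relaxed molecules of the two sides at M06-2X/6-31G(d)//B3LYP-D3(BJ)/def2-SVP in the gas phase and a -73.1 kcal/mol reaction energy in electronic energy between the separate, relaxed molecules of the two sides at PBE0-D3(BJ)/def2-SVP//B3LYP-D3(BJ)/def2-SVP in the gas phase.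

Now the barrier again, each single point set against the geometry's own level, in the same sequence. To begin with, going from B3LYP-D3(BJ)/def2-SVP to B3LYP-D3(BJ)/6-31G(d)//B3LYP-D3(BJ)/def2-SVP, in electronic energy in the gas phase, moves the barrier, counted from the separated molecules, by 0.2 kcal/mol, which counts as about the same. Next, going from B3LYP-D3(BJ)/def2-SVP to B3LYP-D3(BJ)/def2-TZVP//B3LYP-D3(BJ)/def2-SVP, in electronic energy in the gas phase, raises the barrier, counted from the separated molecules, by 8.0 kcal/mol. For the third pair, going from B3LYP-D3(BJ)/def2-SVP to M06-2X/6-31G(d)//B3LYP-D3(BJ)/def2-SVP, in electronic energy in the gas phase, raises the barrier, counted from the separated molecules, by 3.2 kcal/mol. Finally, going from B3LYP-D3(BJ)/def2-SVP to PBE0-D3(BJ)/def2-SVP//B3LYP-D3(BJ)/def2-SVP, in electronic energy in the gas phase, moves the barrier, counted from the separated molecules, by 0.5 kcal/mol, which counts as about the same.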